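In `[H]/[N:2]=[C:9](\C)CC` the carbon C9 carries a methyl group and an ethyl group and is double-bonded to N2, and N2 bears one hydrogen. In `[H]/N=[C:4](/C)[NH2:7]` the carbon C4 carries a methyl group, the amino nitrogen N7 and a further nitrogen, which is double-bonded to C4 and bears one hydrogen. So each reacting carbon has a methyl group on it, and only C4 has two nitrogens on it.

What do the drawn ends say about the bonds? The reaction is `[H]/[N:2]=[C:9](\C)CC.[H]/N=[C:4](/C)[NH2:7]>>[H]/N=[C:4](/C)[NH:2][C:9](C)(CC)[NH2:7]`. On the right, N2 stands between C4 and C9, and N7 sits on C9, which now bears the methyl group, the ethyl group, N2 and N7. The outer nitrogen on C4 keeps its double bond to C4. C9-N7 forms and C4-N2 forms, C4-N7 breaks, and C9-N2 drops to a single bond. Two bonds form and one breaks, and no hydrogen passes from one atom to another. At the transition state the reacting atoms N2, C4, N7 and C9 form a ring of four atoms.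

How should such an exchange behave? From the structures one would expect N2 to attack C4 through its lone pair. The forecaster reasoned that this attack would lead and would build up a charge pattern. It reasoned that this pattern would then drive N7 across to C9. It concluded that C4-N2 would change before C4-N7. The forecaster argued that the loss of C4-N7 and the making of C9-N7 would come as a second coupled motion, so the path should run in two stages. The forecaster expected the transition state to be central. On the cost, the forecaster thought a four-membered arrangement would be costly with nothing to relay charge. It expected C4 to resist addition because its amino group would already donate electron density to it. The forecaster judged that both costs would weigh on the barrier.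

The calculation now follows the atoms from the reactant end to the product end. Barriers are counted from the complex of the two partners; unless something else is named they are given in electronic energy, in the gas phase, at B3LYP-D3(BJ)/def2-SVP. Bond orders are Wiberg bond orders in the IAO basis and charges are IAO charges.

What do the atoms of the ring look like on the way up? Three distances tell it, those of C9-N7, C4-N2 and C4-N7, and each comes with its bond order. 24% into the stretch of the path in which the bonds change, the electronic energy at B3LYP-D3(BJ)/def2-SVP in the gas phase stands at 49.2 kcal/mol above the complex of the two partners; C9-N7 is 1.88 Å long (bond order 0.34), C4-N2 is 2.25 Å long (0.11), C4-N7 is 1.50 Å long (0.92).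

Where on this stretch does the top lie? The transition state lies at 42% of the stretch of the path in which the bonds change. The blind forecast that the transition state would be central holds: judged by how far the bond changes have come, the transition state is central. What stands at the top for the new bond at C9? At the transition state, C9-N7 is further along than C4-N2, and C9-N7 is further along than C4-N7 at the transition state. The forecast that the attack of N2 on C4 would lead, with C9-N7 forming afterwards, does not hold.

How high is the top? The calculation finds a 58.5 kcal/mol barrier in electronic energy above the complex of the two partners at B3LYP-D3(BJ)/def2-SVP in the gas phase for this step. Beside it stands a 59.2 kcal/mol barrier in electronic energy above the complex of the two partners at ωB97M-V/def2-TZVP//B3LYP-D3(BJ)/def2-SVP in the gas phase. The blind forecast of 39.0 kcal/mol for the barrier in electronic energy above the complex of the two partners at B3LYP-D3(BJ)/def2-SVP in the gas phase lies 19.5 kcal/mol under the calculated value.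

Next comes the sequence at C4, the carbon that exchanges one nitrogen for another. C4-N2 reaches half of its change at 53% of the stretch of the path in which the bonds change, and C4-N7 reaches half of its change at 54% of that stretch. The blind forecast that C4-N2 would change before C4-N7 along the path does not hold: along the path C4-N2 and C4-N7 change together.

Does the path divide into stages? The forecast that the path would run in two stages does not hold: the path runs in one stage.

Past the top, the ring atoms are worth a second look: N7 between its two carbons, and N2 on C4. 76% into the stretch of the path in which the bonds change, the electronic energy at B3LYP-D3(BJ)/def2-SVP in the gas phase stands at 31.4 kcal/mol above the complex of the two partners; C9-N7 is 1.48 Å long (bond order 0.96), C4-N2 is 1.59 Å long (0.88), C4-N7 is 2.00 Å long (0.21). The point at 76% of that stretch is not the path's end: its energy stands 38.9 kcal/mol above the minimum at the product end of the path. The step has a reaction energy in electronic energy between the minima at the two ends of the path at B3LYP-D3(BJ)/def2-SVP in the gas phase that comes to -7.5 kcal/mol.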